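`[CH:6]#[N+:1][S-:2].C[CH:4]=[O:8]>>C[C@@H:4]1[S:2][N:1]=[CH:6][O:8]1`

`N#CC[C:6]#[N+:1][S-:2].C[CH:4]=[O:8]>>C[C@H:4]1[S:2][N:1]=[C:6](CC#N)[O:8]1`

The two reactions shown share their class: either one, taken from left to right as drawn, is a 1,3-dipolar cycloaddition of a nitrile sulfide to a carbonyl group.

The hydrogen member and the cyanomethyl member have the same carbonyl partner on the left-hand side, `C[CH:4]=[O:8]`, with C4 double-bonded to O8. Beside it stands the nitrile sulfide, a chain of C6, N1 and S2 with a triple bond C6-N1, a positive formal charge on N1 and a negative one on S2: `[CH:6]#[N+:1][S-:2]` in the hydrogen member, `N#CC[C:6]#[N+:1][S-:2]` in the cyanomethyl member. The right-hand side of each reaction is one molecule, a five-membered ring of C4, S2, N1, C6 and O8, free of formal charges. Two bonds form, C6-O8 and S2-C4. O8-C4 drops to a single bond, and C6-N1 stands as a double bond on the right-hand side. No bond between these atoms is gone. The changed group sits on C6, itself an atom whose bonds change: hydrogen in the hydrogen member, cyanomethyl in the cyanomethyl member. On the left-hand side it is attached at the nitrile end of the chain, on the right-hand side at the ring carbon between N1 and O8.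

Both reaction energies are defined alike: the difference between the separate, relaxed molecules of the two sides, with the left-hand side subtracted; the four numbers rest on the structures optimised in the gas phase; two reaction energies within 1.0 kcal/mol of each other are too close to call; otherwise the more negative one is named as the lower; the level B3LYP-D3(BJ)/def2-SVP and electronic energy are common to the four reaction energies. Taken in the gas phase, the reaction energy is -35.6 kcal/mol in the hydrogen member's case and -39.6 kcal/mol in the cyanomethyl member's; the difference comes to 4.0 kcal/mol, and the lower value belongs to the cyanomethyl member. In a conductor-like polarizable continuum model of acetonitrile, -31.4 kcal/mol is computed as the reaction energy of the hydrogen member, -34.4 kcal/mol as that of the cyanomethyl member; the difference comes to 3.0 kcal/mol, and the lower value belongs to the cyanomethyl member. The difference, the cyanomethyl member's reaction energy less the hydrogen member's, is itself a reaction energy: that of a formal exchange, the cyanomethyl member's reaction run forwards and the hydrogen member's run backwards. The hydrogen member's reaction energy shifts by +4.2 kcal/mol between the gas phase and the conductor-like model of acetonitrile; the cyanomethyl member's shifts by +5.2 kcal/mol; the difference was -4.0 kcal/mol and becomes -3.0 kcal/mol: a change of 1.0 kcal/mol. From 36 reactions of this class 38 pairs were formed and counted: the median sizes are 4.8 kcal/mol for the shift of a reaction energy and 1.6 kcal/mol for the change of a difference; in eight pairs out of ten the change stays at 2.8 kcal/mol or less; of 31 pairs with a lower member in the gas phase, that member is still the lower in the conductor-like model of acetonitrile in 29, the other one in 1, and the call is too close in 1; this pair is part of that count. For a pair of the class that was not counted, no correction is applied: the difference in the gas phase is taken over in the conductor-like model of acetonitrile, and eight times out of ten that misses by 2.8 kcal/mol or less; the lower member stays the lower in 29 of 31 pairs that can be ranked; for a single reaction energy the median shift is 4.8 kcal/mol, two times the difference's 1.6 kcal/mol or more; the 2.8 kcal/mol reflects how the differences scatter, not how accurate the continuum model is. Held against that rule, this pair's difference changes by 1.0 kcal/mol, within the rule's 2.8 kcal/mol; in the gas phase as in the conductor-like model of acetonitrile, the lower reaction energy belongs to the cyanomethyl member.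

How often such an estimate holds was counted on some computed cases of the class; for further cases it may hold less often.

B3LYP-D3(BJ)/def2-SVP puts the gas-phase reaction energies too high: on the same geometries ωB97M-V/def2-TZVP gives -42.4 kcal/mol for the hydrogen member and -47.5 kcal/mol for the cyanomethyl member.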